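What can be trusted before any calculation? Only the drawing, so start there. The first molecule, `C/[N:5]=[N+:8](\C)[N-:9]C(=O)C(F)(F)F`, is a chain of three nitrogens. N5 at one end bears a methyl group, N8 in the middle bears a second methyl group and the formal positive charge, and N9 at the other end bears the formal negative charge and a trifluoroacetyl group. The second molecule, `Br[C:1]#[CH:3]`, is a terminal alkyne: C1 carries bromine and C3 carries hydrogen.

What has to be settled next is which end of the chain meets which alkyne carbon. Two pairings exist. On path 1, `C/[N:5]=[N+:8](\C)[N-:9]C(=O)C(F)(F)F.Br[C:1]#[CH:3]>>C[N:5]1[N:8](C)[N:9](C(=O)C(F)(F)F)[C:1](Br)=[CH:3]1`, N5-C3 and N9-C1 form. On path 2, `C/[N:5]=[N+:8](\C)[N-:9]C(=O)C(F)(F)F.Br[C:1]#[CH:3]>>C[N:5]1[N:8](C)[N:9](C(=O)C(F)(F)F)[CH:3]=[C:1]1Br`, N5-C1 and N9-C3 form. Either way the reacting atoms make a ring of five atoms at the transition state. The drawn products differ in one thing: bromine stands on the carbon next to N9 on path 1 and on the carbon next to N5 on path 2.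

Can the drawing alone choose between these? The forecaster reasoned that the trifluoroacetyl group would draw the negative charge of N9 into its carbonyl. It reasoned that N5 would then be the more nucleophilic end of the chain. It thought that bromine would push electron density toward C3 and leave C1 as the carbon a nucleophilic end should seek. The forecaster argued that the trifluoroacetyl group would sit beside bromine on path 1 and beside hydrogen on path 2. The forecaster expected that path 2 would have the lower barrier, and it guessed a size for the gap.

Now the barriers. Unless something else is named, an energy here is an electronic energy at ωB97M-V/def2-TZVP on geometries from B3LYP-D3(BJ)/def2-SVP in the gas phase, and a barrier is counted from the separated molecules. The blind forecast that path 2 would have the lower barrier holds: the barrier in electronic energy above the separated molecules at ωB97M-V/def2-TZVP//B3LYP-D3(BJ)/def2-SVP in the gas phase on path 2, 11.9 kcal/mol, is lower than that on path 1, 13.6 kcal/mol.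

Next, the separation between the paths. The blind forecast of 2.5 kcal/mol for the gap by which path 2 would lie below the other, both barriers taken in electronic energy above the separated molecules at ωB97M-V/def2-TZVP//B3LYP-D3(BJ)/def2-SVP in the gas phase, came out 0.8 kcal/mol too large, which counts as a hit. Path 2 is favoured over path 1, of the paths computed, and the barrier in electronic energy above the separated molecules at ωB97M-V/def2-TZVP//B3LYP-D3(BJ)/def2-SVP in the gas phase of path 2 lies 1.7 kcal/mol below that of path 1.

A barrier is one number per path, and the structure at its top needs a description of its own. The bond orders are of Wiberg's kind, in the IAO basis and the charges are IAO charges, at B3LYP-D3(BJ)/def2-SVP. How far, then, has each new bond come on each path? N5-C3 has made 31% of its change in bond order at the transition state of path 1, and N9-C1 has made 25% of its change in bond order. N5-C1 has made 28% of its change in bond order at the transition state of path 2, and N9-C3 has made 29% of its change in bond order. At the transition state of path 2, N9-C3 and N5-C1 are about equally far along.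

Do these structures lie nearer the reactants or the products? The transition state is early in both paths.

What about the charges, beginning with the nitrogen ends? The two paths are about the same in the charge on N5 and the charge on N9, all at the transition state. The alkyne carbons remain to be examined. The calculation finds C3 with a charge of -0.21 e at the transition state of path 1 and C1 with a charge of -0.16 e. Its counterpart has C1 with a charge of -0.19 e at the transition state of path 2 and C3 with a charge of -0.18 e.

How do the two five-membered products compare with each other? The reaction energy in electronic energy between the separate, relaxed molecules of the two sides at ωB97M-V/def2-TZVP//B3LYP-D3(BJ)/def2-SVP in the gas phase on path 1, -62.8 kcal/mol, is higher than that on path 2, -66.3 kcal/mol.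

One doubt remains: what does the level used for the geometries give for the same two barriers? The barrier in electronic energy above the separated molecules at B3LYP-D3(BJ)/def2-SVP in the gas phase on path 1, 7.8 kcal/mol, is higher than that on path 2, 5.9 kcal/mol.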